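Two bonds have to be made in `CC[N-:1]/[N+:5](C)=[N:8]/C.[CH:9]#[CH:4]>>CC[N:1]1[N:5](C)[N:8](C)[CH:9]=[CH:4]1`: N8-C9 and N1-C4. No bond has to be broken outright. N8-N5 drops to a single bond, and C9-C4 goes from the triple bond of the alkyne to the double bond of the ring. N1-N5 is drawn as a single bond on both sides. The reactant on the left holds a chain of three nitrogen atoms, N1, N5 and N8. N1 carries the ethyl group and the negative formal charge. N5, the centre of the chain, carries a methyl group and the positive formal charge. N8 carries the second methyl group and is joined to N5 by the double bond. The partner is an alkyne with no substituent: C9 and C4 each carry one hydrogen and nothing else. N8 and N1 are the two ends of the chain, and C9 and C4 are the two ends of the alkyne, so joining end to end closes a ring. The product `CC[N:1]1[CH:4]=[CH:9][N:8](C)[N:5]1C` is that ring of five atoms, in the sequence N1, N5, N8, C9, C4, with the ethyl group and both methyl groups still on their nitrogen atoms and neither formal charge left.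

The step drawn here, read from left to right, is a 1,3-dipolar cycloaddition of an azimine to an alkyne. The path runs in one stage. The drawing leaves open the height of the climb, the place of the transition state on the path, and how far the bond changes have come there. For the energies below, barriers are counted from the complex of the two partners; unless something else is named they are given in electronic energy, in the gas phase, at B3LYP-D3(BJ)/def2-SVP. For the bonds, bond orders are Wiberg bond orders in the IAO basis and charges are IAO charges.

Attention goes to the pairs N8 and C9, N1 and C4: at 24% of the stretch of the path in which the bonds change the electronic energy at B3LYP-D3(BJ)/def2-SVP in the gas phase is 13.8 kcal/mol above the complex of the two partners, with N8-C9 at 2.30 Å (bond order 0.17), N1-C4 at 2.39 Å (0.15). Where does the transition state lie? The transition state lies at 41% of the stretch of the path in which the bonds change. How high is the saddle point? The calculation gives a barrier of 17.2 kcal/mol in electronic energy above the complex of the two partners at B3LYP-D3(BJ)/def2-SVP in the gas phase. Beside it stands a barrier of 20.2 kcal/mol in electronic energy above the complex of the two partners at ωB97M-V/def2-TZVP//B3LYP-D3(BJ)/def2-SVP in the gas phase. How far have the bond changes come at the transition state? Judged by how far the bond changes have come at the transition state, 32% on average (under 40% early, over 60% late), the transition state is early; the per cent of the stretch says where it lies on the way, which is another measure.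

Beyond the saddle point, attention stays on N8, C9, N1 and C4: at 51% of the stretch of the path in which the bonds change the electronic energy at B3LYP-D3(BJ)/def2-SVP in the gas phase is 15.7 kcal/mol above the complex of the two partners, with N8-C9 at 2.00 Å (bond order 0.51), N1-C4 at 2.09 Å (0.46). At 51% of that stretch the path is not yet at its end: the energy there lies 61.5 kcal/mol above the minimum at the product end of the path. The step comes out with a -45.8 kcal/mol reaction energy in electronic energy between the minima at the two ends of the path at B3LYP-D3(BJ)/def2-SVP in the gas phase.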